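I begin with what the forecaster had in hand. It could see the structures, the bonds that change, the level and the medium. It could see no number from the calculation: no energy, no length, no bond order. So I put myself in that position and look at the drawing. The step as drawn is `Brc1ccc(/[N:8]=[CH:2]/[CH:6]=[CH:1]\[CH3:9])cc1>>Brc1ccc([NH:8]/[CH:2]=[CH:6]\[CH:1]=[CH2:9])cc1`.

As drawn, from left to right, this step is a [1,5] sigmatropic shift of hydrogen from a methyl group, cis to the imine carbon and facing the lone pair of nitrogen, to the nitrogen of a 1-azadiene, giving a dienamine.

I read the atoms off one at a time. C9 is the methyl carbon and it carries H9. C9 is bonded to C1, C1 to C6, C6 to C2, and C2 to N8. N8 also carries the ring with the bromine. The hydrogen leaves one end of that chain and arrives at the other. H9-C9 breaks. H9-N8 forms. C2-N8 drops to a single bond and C6-C2 rises to a double bond. C1-C6 drops to a single bond and C9-C1 rises to a double bond. That much is plain from the structures.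

Now the forecaster's thinking. The forecaster reasoned that the barrier would be paid for in two ways: a stretched carbon-hydrogen bond and a chain bending to bring its ends together. It thought the nitrogen end would help somewhat through its lone pair and a more polarised bond to hydrogen. From that it guessed a figure for the barrier. The forecaster judged that the transfer geometry should stay roughly symmetric. It concluded that the transition state would be central. It reasoned that the forming bond should be the shorter of the two at the transition state, with the shorter equilibrium length of nitrogen-hydrogen bonds in mind. It guessed a figure for each of the two distances.

I go to the calculation now. The height comes before the geometry. I fix the terms: unless something else is named, barriers are counted from the minimum at the reactant end of the path and given in electronic energy, in the gas phase, at ωB97M-V/def2-TZVP//B3LYP-D3(BJ)/def2-SVP. The calculation gives a barrier of 29.1 kcal/mol at ωB97M-V/def2-TZVP//B3LYP-D3(BJ)/def2-SVP in the gas phase, in electronic energy, above the minimum at the reactant end of the path. The blind forecast of 35.0 kcal/mol for the barrier in electronic energy above the minimum at the reactant end of the path at ωB97M-V/def2-TZVP//B3LYP-D3(BJ)/def2-SVP in the gas phase came out 5.9 kcal/mol too high. For the step as a whole it holds a 1.7 kcal/mol reaction energy at ωB97M-V/def2-TZVP//B3LYP-D3(BJ)/def2-SVP in the gas phase, in electronic energy, between the minima at the two ends of the path.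

Now the saddle point itself. It carries a single imaginary frequency of 1840i cm-1. H9-N8 makes up 53% of the stretching of the two forming and breaking bonds in the imaginary mode, and H9-C9 makes up 47% of the stretching of the two forming and breaking bonds in the imaginary mode. The path runs in one stage.

I take the carbon end. It starts from H9-C9 measuring 1.10 Å at the reactant end of the path. The saddle point shows H9-C9 measuring 1.39 Å at the transition state. The forecast of 1.38 Å for H9-C9 came out 0.01 Å too short, which counts as a hit.

I turn to the nitrogen end. It finishes at H9-N8 measuring 1.02 Å at the product end of the path. The saddle structure has H9-N8 measuring 1.34 Å at the transition state. The forecast of 1.32 Å for H9-N8 came out 0.02 Å too short, which counts as a hit.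

One question remains: how far have the bonds come? I need the definitions: bond orders are Wiberg bond orders in the IAO basis and charges are IAO charges, at B3LYP-D3(BJ)/def2-SVP. The two bonds to hydrogen stand at an H9-N8 bond order of 0.43 at the transition state and an H9-C9 bond order of 0.45. The chain shows a C9-C1 bond order of 1.36 and a C6-C2 bond order of 1.36. Its other two bonds show a C1-C6 bond order of 1.47 and a C2-N8 bond order of 1.49. I set the bonds to hydrogen against their two ends of the path: H9-N8 has made 49% of its change in bond order, and H9-C9 has made 52% of its change in bond order. The two forming and breaking bonds have made 50% of their change in bond order on average. On position along the path, the blind forecast that the transition state would be central holds: the saddle point is central.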